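Which bonds have to be made and broken in `C[C:8](=[CH2:7])[C:1](C1OCCO1)=[N+:2]=[N-:6]>>C[C:8]1=[C:1](C2OCCO2)[N:2]=[N:6][CH2:7]1`? C7-N6 forms, and it is the one new bond; nothing is drawn as breaking. C8-C1 rises to a double bond, and C7-C8 and C1-N2 each drop to a single bond. The product holds a new ring of five atoms. The step drawn here, read from left to right, is a 1,5-electrocyclisation of a vinyldiazo compound to a 3H-pyrazole.

How high is the barrier to this ring closure? And before any figure is trusted, which energy is being quoted, and counted from what? The convention has to be plain first: unless something else is named, barriers are counted from the reactant at its lowest located minimum and given in electronic energy, in the gas phase, at ωB97M-V/def2-TZVP//B3LYP-D3(BJ)/def2-SVP. The saddle point carries a 26.0 kcal/mol barrier above the reactant at its lowest located minimum, in electronic energy at ωB97M-V/def2-TZVP//B3LYP-D3(BJ)/def2-SVP in the gas phase.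

What does a bare electronic energy leave out? Zero-point energy is the first term to ask about, and with it the step has a 25.0 kcal/mol barrier above the reactant at its lowest located minimum, in electronic energy with zero-point energy at ωB97M-V/def2-TZVP//B3LYP-D3(BJ)/def2-SVP in the gas phase. Enthalpy is the next kind to examine. Here the calculation arrives at a 24.5 kcal/mol barrier above the reactant at its lowest located minimum, in enthalpy at ωB97M-V/def2-TZVP//B3LYP-D3(BJ)/def2-SVP in the gas phase. As a check on that move, at B3LYP-D3(BJ)/def2-SVP in the gas phase, enthalpy in place of electronic energy lowers the barrier, counted from the reactant at its lowest located minimum, by 1.5 kcal/mol.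

And free energy? In its harmonic form the step shows a 25.8 kcal/mol barrier above the reactant at its lowest located minimum, in free energy (harmonic, 1 atm) at ωB97M-V/def2-TZVP//B3LYP-D3(BJ)/def2-SVP in the gas phase. A second check applies here too: at B3LYP-D3(BJ)/def2-SVP in the gas phase, free energy (harmonic, 1 atm) in place of electronic energy moves the barrier, counted from the reactant at its lowest located minimum, by 0.2 kcal/mol: the two values count as about the same. What of the low modes? Handled after Grimme, they give a 25.5 kcal/mol barrier above the reactant at its lowest located minimum, in free energy (low modes after Grimme, 1 atm) at ωB97M-V/def2-TZVP//B3LYP-D3(BJ)/def2-SVP in the gas phase. Here again, at B3LYP-D3(BJ)/def2-SVP in the gas phase, free energy (low modes after Grimme, 1 atm) in place of electronic energy moves the barrier, counted from the reactant at its lowest located minimum, by 0.5 kcal/mol: the two values count as about the same.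

Any free energy also requires a stated reference. For a dissolved species, the standard state is the reference concentration at which its free energy is quoted. On that footing, the harmonic treatment gives a 25.8 kcal/mol barrier above the reactant at its lowest located minimum, in free energy (harmonic, 1 M) at ωB97M-V/def2-TZVP//B3LYP-D3(BJ)/def2-SVP in the gas phase, and the low-mode treatment gives a 25.5 kcal/mol barrier above the reactant at its lowest located minimum, in free energy (low modes after Grimme, 1 M) at ωB97M-V/def2-TZVP//B3LYP-D3(BJ)/def2-SVP in the gas phase.

One question remains about the count itself: where does it start? Only one molecule takes part, so there are no separated partners to count from. Every barrier so far starts at the reactant at its lowest located minimum. The minimum at the reactant end of the path is a starting point of its own, and from it the calculation counts a 25.2 kcal/mol barrier above the minimum at the reactant end of the path, in electronic energy at ωB97M-V/def2-TZVP//B3LYP-D3(BJ)/def2-SVP in the gas phase.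

Where does the step lead? The step has a reaction energy that comes to -14.6 kcal/mol between the minima at the two ends of the path, in electronic energy at ωB97M-V/def2-TZVP//B3LYP-D3(BJ)/def2-SVP in the gas phase. The same step has a reaction energy that comes to -8.1 kcal/mol between the minima at the two ends of the path, in electronic energy at B3LYP-D3(BJ)/def2-SVP in the gas phase.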